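Start with the ring as drawn, `O=[C:3]1[O:5][CH2:7][O:2][CH2:4]1`. It is a five-membered ring that holds two oxygens and three carbons. C3 is the carbon of the ester group: it carries the outside oxygen and is joined in the ring to O5 and to C4. C4 bears H4 and is joined to the other ring oxygen, O2. Between O2 and O5 sits the methylene carbon C7, so C7 has an oxygen on either side. The products are `[CH2:7]=[O:5]`, built from O5 and C7, and `O=[CH:3][CH:4]=[O:2]`, built from C3, C4, O2 and the outside oxygen.

To get there, H4 has to change its place. C4-H4 breaks and C3-H4 forms. The ring opens at two points: O2-C7 breaks and C3-O5 breaks. What stays joined is C4-O2, which rises to a double bond, and C7-O5, which rises to a double bond as well. The reacting atoms H4, C3, O5, C7, O2 and C4 form a ring of six atoms at the transition state.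

What would one expect from the structures alone? The forecaster reasoned that the moving hydrogen would leave C4 short of electrons and give C3 the character of a tetrahedral carbon. It reasoned that O2 would help C4 at once with a lone pair, and that this should push C7 off O2. The forecaster judged the bond from O2 to C7 the weakest link, since the departing methylene would be supported by O5. It thought that C3 would expel O5 only afterwards. So O2-C7 was expected to go before C3-O5, and the path was expected to run in two stages. The forecaster pictured the transition state as central in geometry. The forecaster argued that cutting two carbon-oxygen bonds and shifting a hydrogen with no catalyst should be costly, and that the five-membered ring would give only some relief.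

Now the path itself. Two conventions belong here: by bond order is meant the Wiberg bond order in the IAO basis, by charge the IAO charge, and what follows is electronic energy at B3LYP-D3(BJ)/def2-SVP in the gas phase wherever nothing else is named, with each barrier counted from the minimum at the reactant end of the path.

The place to look at the start is H4 between its two carbons, and the two ring bonds to oxygen: at 2% of the stretch of the path in which the bonds change the electronic energy at B3LYP-D3(BJ)/def2-SVP in the gas phase is 16.2 kcal/mol above the minimum at the reactant end of the path, with C3-H4 at 1.81 Å (bond order 0.03), C4-H4 at 1.14 Å (0.86), O2-C7 at 1.45 Å (0.93), C3-O5 at 1.43 Å (0.95).

How do the two bonds to H4 behave from there on? In the calculation, along the path C4-H4 and C3-H4 change together. Set against one of the ring bonds, along the path O2-C7 lags behind C4-H4. On the two ring cleavages relative to each other, the blind forecast that O2-C7 would change before C3-O5 along the path stays open: the calculation does not settle it.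

Where does the top of the path lie? The computed profile says that the transition state comes at 37% of the stretch of the path in which the bonds change. The blind forecast that the transition state would be central holds: judged by how far the bond changes have come, the transition state is central. Regarding the number of stages, the forecast that the path would run in two stages does not hold: the path has a single stage.

How high is that top? The path has a barrier in electronic energy above the minimum at the reactant end of the path at B3LYP-D3(BJ)/def2-SVP in the gas phase that comes to 72.6 kcal/mol. A single-point energy on the same geometries yields a barrier in electronic energy above the minimum at the reactant end of the path at ωB97M-V/def2-TZVP//B3LYP-D3(BJ)/def2-SVP in the gas phase that comes to 74.7 kcal/mol. For the height, the blind forecast of 58.0 kcal/mol for the barrier in electronic energy above the minimum at the reactant end of the path at B3LYP-D3(BJ)/def2-SVP in the gas phase lies 14.6 kcal/mol under the calculated value.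

What remains is the product end, where the thing to check is how the two fragments stand relative to each other across the former ring bonds, and where H4 has settled: at 100% of the stretch of the path in which the bonds change the electronic energy at B3LYP-D3(BJ)/def2-SVP in the gas phase is 47.5 kcal/mol above the minimum at the reactant end of the path, with C3-H4 at 1.11 Å (bond order 0.89), C4-H4 at 2.26 Å (0.01), O2-C7 at 2.26 Å (0.11), C3-O5 at 2.19 Å (0.11).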